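`COc1c(OC)c(cc(c1)[C:4](c1cc(OC)nc(c1)OC)=[CH2:2])OC.C[N:3]([CH2:6])C`

What barrier and what C2-C6 distance at the saddle point belong to the step `COc1c(OC)c(cc(c1)[C:4](c1cc(OC)nc(c1)OC)=[CH2:2])OC.C[N:3]([CH2:6])C>>O(c1c(OC)c(cc(c1)[C:4]([CH2:2][CH2:6][N:3](C)C)c1cc(OC)nc(c1)OC)OC)C`?

The forecaster could see the structures, the bonds that change, the level and the medium, and it could see no number of the calculation. As drawn, the reactant alkene has a terminal methylene carbon, C2, double-bonded to C4. C4 carries a trimethoxyphenyl ring and a pyridine ring with two methoxy groups. The other reactant has its odd electron on C6, which is bonded to N3. In the product, C2-C6 is a new bond, C2-C4 becomes single, and the odd electron stands on C4. The change drawn is an attack of a carbon radical at the methylene end of a vinyl arene.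

The forecaster reasoned that the lone pair on N3 would make the radical strongly nucleophilic. It thought the pyridine ring would lower the acceptor orbital of the alkene. Attack at C2 should avoid interference from the two aryl groups. The forecaster expected the odd electron on C4 to be delocalised over both rings, with somewhat reduced stabilisation if the rings could not both lie flat. It argued that gaining a sigma bond for a pi bond should make the step strongly exothermic. That should mean an early transition state with a long forming bond. The forecaster pictured the small radical lying against the large aromatic surfaces in the pair of reactants, with appreciable dispersion stabilisation. It reasoned that the radical would give up part of that contact on moving to the alkene terminus. The forecaster concluded that this loss would lift the barrier above the intrinsic figure.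

Energies and structures stem from OrbMol v2 (a neural network potential). The scale is gas-phase electronic energy, from the two partners' complex.

This step has a 3.3 kcal/mol barrier. The blind forecast of 7.0 kcal/mol for the barrier lies 3.7 kcal/mol over the calculated value. For the energy of the whole step, the calculation finds a reaction energy of -23.0 kcal/mol, between the two end minima. One conformer and arrangement of the partners was followed, and a lower one may exist.

Now the geometry. The alkene bond shows a C2-C4 distance of 1.33 Å in the path's first minimum, a C2-C4 distance of 1.37 Å at the saddle and a C2-C4 distance of 1.50 Å at the path's end. The bond between the radical carbon and its nitrogen shows an N3-C6 distance of 1.38 Å in the path's first minimum, an N3-C6 distance of 1.37 Å at the saddle point and an N3-C6 distance of 1.44 Å at the path's end. The new bond has C2-C6 of length 1.56 Å at the path's end and a C2-C6 distance of 2.35 Å at the saddle point. The forecast of 2.35 Å for C2-C6 is exactly the calculated value. The potential aims to copy ωB97M-V with def2-TZVPD.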